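Let us put the benzyl member on the board: `C/[C:3]([CH3:7])=[CH:2]/[CH:6]=[N:1]/Cc1ccccc1>>C[C:3](=[CH2:7])/[CH:2]=[CH:6]\[NH:1]Cc1ccccc1`. Beside it goes the cyclopropyl member: `C/[C:3]([CH3:7])=[CH:2]/[CH:6]=[N:1]/C1CC1>>C[C:3](=[CH2:7])/[CH:2]=[CH:6]\[NH:1]C1CC1`. We read the chain the same way in both. C7 is a methyl carbon on C3, and C3 carries a second methyl group that stays as it is. C3 is double-bonded to C2, C2 is joined to C6, and C6 is double-bonded to N1.

The drawing tells us what has to happen. H7-C7 breaks and H7-N1 forms. Along the chain, C7-C3 rises to a double bond, C3-C2 drops to a single bond, C2-C6 rises to a double bond, and C6-N1 drops to a single bond.

What we have changed is the group on N1. In one member a methylene carbon stands between N1 and a phenyl ring. In the other a cyclopropyl ring is bonded to N1 directly. Either way the change sits on a reacting atom, the very atom that receives H7, while the group itself keeps all its own bonds.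

What would one expect from the structures alone? The forecaster reasoned that the group should act only through the nitrogen it sits on. It thought that a group making the nitrogen lone pair more available should ease the shift. The forecaster assumed that a cyclopropyl group on N1 would feed some electron density toward the nitrogen. The forecaster judged that the phenyl ring of a benzyl group could not conjugate with the lone pair across the methylene carbon. It argued that an effect passing through one nitrogen should stay slight. The forecaster concluded that the two barriers would come out the same, with a small leftover gap in favour of the cyclopropyl member.

Energies are given in electronic energy at ωB97M-V/def2-TZVP//B3LYP-D3(BJ)/def2-SVP in the gas phase, unless something else is named, and a barrier is counted from the reactant at its lowest located minimum. The blind forecast that the two barriers would come out about the same does not hold: the barrier in electronic energy above the reactant at its lowest located minimum at ωB97M-V/def2-TZVP//B3LYP-D3(BJ)/def2-SVP in the gas phase for the cyclopropyl member, 32.4 kcal/mol, is higher than that for the benzyl member, 28.9 kcal/mol. Turning to the size of the gap, the blind forecast of 0.4 kcal/mol for the gap between the two barriers in electronic energy above the reactant at its lowest located minimum at ωB97M-V/def2-TZVP//B3LYP-D3(BJ)/def2-SVP in the gas phase came out 3.1 kcal/mol too small. Set side by side, the barrier in electronic energy above the reactant at its lowest located minimum at ωB97M-V/def2-TZVP//B3LYP-D3(BJ)/def2-SVP in the gas phase of the benzyl member lies 3.5 kcal/mol below that of the cyclopropyl member.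

Now we go to the two saddle points. The bond orders are of Wiberg's kind, in the IAO basis, at B3LYP-D3(BJ)/def2-SVP. The group stands on N1. The bond to ask about next is H7-N1, and then H7-C7. The two members are about the same in the H7-N1 distance, the H7-C7 distance, the share of its change in bond order that H7-N1 has made and the share of its change in bond order that H7-C7 has made, all at the transition state. Inside the benzyl member, at the transition state of the benzyl member, H7-C7 and H7-N1 are about equally far along. As for where each saddle point stands on its path, the transition state is central in both members.

We walk on to the far end of the step, `[CH2:7]=[C:3](C)/[CH:2]=[CH:6]\[NH:1]Cc1ccccc1` for the benzyl member and `[CH2:7]=[C:3](C)/[CH:2]=[CH:6]\[NH:1]C1CC1` for the cyclopropyl member. N1 now carries the former H7, and C7 is a methylene end. The reaction energy in electronic energy between the separate, relaxed molecules of the two sides at ωB97M-V/def2-TZVP//B3LYP-D3(BJ)/def2-SVP in the gas phase for the benzyl member, 2.6 kcal/mol, is lower than that for the cyclopropyl member, 5.8 kcal/mol.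

Back at the barriers, the barrier in electronic energy above the reactant at its lowest located minimum at B3LYP-D3(BJ)/def2-SVP in the gas phase for the cyclopropyl member, 28.6 kcal/mol, is higher than that for the benzyl member, 25.7 kcal/mol.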